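Two bonds have to be made in `Cl[C:4]#[N+:6][O-:1].COC(=O)[C:8]#[C:7]c1ccccc1>>COC(=O)[c:8]1[c:4](Cl)[n:6][o:1][c:7]1-c1ccccc1`: C4-C8 and O1-C7.

As drawn, from left to right, this step is a 1,3-dipolar cycloaddition of a nitrile oxide to an alkyne.

What has to be broken? Every pair of atoms bonded on the left side is still bonded on the right side, and the drawing has no bond that is lost outright. C4-N6 and C8-C7, each a triple bond on the left, are ring bonds on the right.

What are the two molecules on the left? `[O-:1][N+:6]#[C:4]Cl` is the nitrile oxide, a chain of four atoms: chlorine, C4, N6, O1. It has a formal positive charge on N6 and a formal negative charge on O1. `COC(=O)[C:8]#[C:7]c1ccccc1` is the alkyne, with C7 and C8 as its two triply bonded carbons. C8 bears a methyl ester group, joined through the carbonyl carbon of that group, and C7 bears a phenyl ring.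

What stands on the right? `COC(=O)[c:8]1[c:4](Cl)[n:6][o:1][c:7]1-c1ccccc1` is one molecule, an isoxazole, with a ring of five atoms. The ring runs O1, N6, C4, C8, C7 and closes back to O1. The drawing of this molecule carries no formal charges.

Which groups end up as neighbours? On the ring, the methyl ester group on C8 stands next to the chlorine on C4, and the phenyl ring on C7 stands next to O1.

Each reaction energy is taken between the separate, relaxed molecules of the two sides; the comparison is of electronic energies in the gas phase; the geometries come from B3LYP-D3(BJ)/def2-SVP and stay the same at both levels. For this step the calculation gives a reaction energy of -90.8 kcal/mol at M06-2X/def2-TZVP and of -96.4 kcal/mol at ωB97M-V/def2-TZVP, a shift of -5.6 kcal/mol. Over 231 counted steps of this class, the same change of level shifts the reaction energy by -4.8 kcal/mol in the median, by -5.4 kcal/mol to -3.9 kcal/mol in eight of ten; among those counted, this step lies under that span. For a further step of this class, take 4.8 kcal/mol off its reaction energy at M06-2X/def2-TZVP to estimate the one at ωB97M-V/def2-TZVP, allowing 0.9 kcal/mol (how far that span reaches from its median); the margin tells how well the one level can stand in for the other in this class, not how accurate either is. Applied to this step, the rule turns -90.8 kcal/mol into -95.6 kcal/mol (less 4.8 kcal/mol); at ωB97M-V/def2-TZVP the calculation gives -96.4 kcal/mol, 0.8 kcal/mol away, inside the margin; since the margin is the span's longer side, a step beyond the end nearer the median can still lie inside it.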